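`C[S@+]([O-])C[C:3](c1cnccn1)=[O:1].[RuH2:4]<-1<-2(<-[NH:6](CC[P]1(C(C)C)C(C)C)CC[P]2(C(C)C)C(C)C)<-[C-]#[O+]`

How high is the barrier when a ruthenium hydride hands H4 to the carbonyl carbon C3 of a ketone? The step is this: `C[S@+]([O-])C[C:3](c1cnccn1)=[O:1].[RuH2:4]<-1<-2(<-[NH:6](CC[P]1(C(C)C)C(C)C)CC[P]2(C(C)C)C(C)C)<-[C-]#[O+]>>C[S@+]([O-])C[C@H:3](c1cnccn1)[O-:1].[RuH+:4]<-1<-2(<-[C-]#[O+])<-[P](C(C)C)(C(C)C)CC[NH:6]2CC[P]1(C(C)C)C(C)C`. The energies and geometries are those of the neural network potential OrbMol v2. An arrow in the drawing is a bond whose two electrons come from the ligand. The step is the shift of a hydride from a pincer complex of ruthenium to a carbonyl group, as far as the ion pair. The ketone carries a pyrazine ring on C3 and a methylene group ending in a methyl sulfoxide, whose sulfur is a stereocentre. In the starting complex Ru4 bears carbon monoxide and an amine pincer with two diisopropylphosphino arms; a second hydride also sits on the metal, and H6 sits on N6. This is a single step of the cycle, from a complex taken as already formed. At the start the two drawn molecules lie together as a single complex. As drawn, C3-H4 forms while Ru4-H4 breaks. Though it is not drawn, at the end H4 is still held by Ru4 as well. The step ends at an ion pair, in which O1 is held by H6 on N6.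

The forecaster had the drawing, the kind of step, the method and a note on the starting form, but no number. The forecaster judged that the second hydride, a strong donor, left H4 electron-rich and loosely held, and that the phosphine arms and the amine kept the metal a strong donor despite the carbon monoxide. It reasoned that the electron-poor diazine ring and the sulfinyl-bearing methylene group activated C3 and could stabilise the developing alkoxide. It expected H6 to hold O1 by a hydrogen bond from the start and to tighten as charge built, in a concerted outer-sphere approach that moved H4 while H6 stayed on N6. It judged that a bound, well-matched start pointed to a low barrier. It reasoned that charge separation cost energy in the gas phase, yet that the tightly held ion pair, perhaps aided by the sulfinyl oxygen or the open metal site, and the withdrawing groups made the step slightly downhill. It expected an early to middling saddle point, with Ru4-H4 stretched only modestly and C3-H4 well short of a finished bond.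

OrbMol v2 imitates ωB97M-V/def2-TZVPD, and a small network trained at that level on similar steps corrected its electronic energies. Zero-point energy is left out of the electronic energies, while a hydrogen moves in this step. Barriers count from the first minimum, in gas-phase electronic energy. The calculation locates a saddle point 9.8 kcal/mol above the start. The start is one located arrangement of the partners, in one conformer, which need not be the lowest. The guess for the barrier, 9.0 kcal/mol, ended up 0.8 kcal/mol too low. The end lies 4.4 kcal/mol above the start, leaving 5.4 kcal/mol for the reverse step. The guess for end minus start, -3.0 kcal/mol, ended up 7.4 kcal/mol too low. No bond lengths are given for the start and the end, as too few were checked. At the top C3-H4 comes to 1.63 Å, and Ru4-H4 is 1.82 Å at the top. The angle Ru4-H4-C3 measures 140° at the top. At the top O1···H6 reads 2.03 Å, and at the top N6-H6 is 1.03 Å. At the top the angle N6-H6-O1 comes to 146°. At the top O1-C3 stands at 1.25 Å. Ru4-N6 is 2.18 Å at the top. For C3-H4 in the transition state the forecast came to 1.60 Å, 0.03 Å too short. The guess for Ru4-H4 at the saddle point, 1.84 Å, turned out 0.02 Å too long.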